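The drawn structure is `COc1cc2cc(C(=O)CCC(=O)O[NH:3][CH:1]3[CH2:5][CH2:4][CH2:7][CH2:2][CH2:6]3)sc2cc1OC`. At its far end, two methoxy groups sit on neighbouring carbons of the benzene ring of a benzothiophene. That benzene ring is fused to a thiophene ring, and the thiophene carbon next to sulfur carries a ketone carbonyl. From this carbonyl, a chain of two methylene groups runs to an ester carbonyl, whose single-bonded oxygen is bonded to N3, a nitrogen carrying one hydrogen. N3 is bonded in turn to C1, and here the walk reaches the moving part: a saturated ring of six carbons, C1-C5-C4-C7-C2-C6, with C6 bonded back to C1. C1 is the one substituted ring carbon, C5 and C6 flank it, and C4, C7 and C2 complete the ring as plain methylene groups.

The motion is a cyclohexane ring moving out of its chair. The aromatic end and its chain all hang from the ring through the single substituent on C1. The source of the energies and structures is OrbMol v2, a neural network potential.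

The drawing leaves several matters open. Does N3 point outward from the ring, or does it stand over the ring's face in the chair? What shape does the ring reach at the end of the motion? Does the depth of the pucker change by the saddle point, or only after it? What does the passage cost in energy?

The geometry answers first. N3 on C1 is equatorial in the starting chair. The two minima are a chair and a twist-boat. In the chair the ring's puckering amplitude is 0.58 Å, at the saddle point 0.59 Å, in the twist-boat 0.79 Å.

The potential was built to copy ωB97M-V/def2-TZVPD. The energies follow on that same footing, for the three points along this single path.

The scale is gas-phase electronic energy, from the starting minimum. Leaving the chair, the ring climbs a 9.9 kcal/mol barrier. One starting conformer lies behind the barrier. Counted from the start, the final form is 5.4 kcal/mol higher. The twist-boat then stands behind a return barrier of 4.5 kcal/mol.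

Other ways out of this chair, and the other chair, were not computed.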